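The labels of `[CH3:8][OH:7].CCO[C@H](C)[CH:5]=[O:6]>>[CH2:8]=[O:7].CCO[C@H](C)[CH2:5][OH:6]` name the bonds to be made and broken: H8-C5 and H7-O6 form, while H8-C8 and O7-H7 break. H8 moves from C8 to C5, and H7 moves from O7 to O6. C8-O7 rises to a double bond, and C5-O6 drops to a single bond. The ethoxy group and its stereocentre carry no label and stay as drawn on both sides.

As drawn, from left to right, this step is an uncatalysed transfer of two hydrogens from an alcohol to a carbonyl group.

How high is the saddle point between the two sides? Unless something else is named, barriers are counted from the separated molecules and given in electronic energy, in the gas phase, at ωB97M-V/def2-TZVP//B3LYP-D3(BJ)/def2-SVP. The calculation gives a barrier of 28.4 kcal/mol at ωB97M-V/def2-TZVP//B3LYP-D3(BJ)/def2-SVP in the gas phase, in electronic energy, above the separated molecules.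

What becomes of that number when the kind of energy changes? With zero-point energy, the same saddle point shows a barrier of 26.4 kcal/mol at ωB97M-V/def2-TZVP//B3LYP-D3(BJ)/def2-SVP in the gas phase, in electronic energy with zero-point energy, above the separated molecules. Enthalpy brings a barrier of 25.2 kcal/mol at ωB97M-V/def2-TZVP//B3LYP-D3(BJ)/def2-SVP in the gas phase, in enthalpy, above the separated molecules. Harmonic free energy brings a barrier of 38.1 kcal/mol at ωB97M-V/def2-TZVP//B3LYP-D3(BJ)/def2-SVP in the gas phase, in free energy (harmonic, 1 atm), above the separated molecules. With the low modes after Grimme, the free energy comes to a barrier of 38.7 kcal/mol at ωB97M-V/def2-TZVP//B3LYP-D3(BJ)/def2-SVP in the gas phase, in free energy (low modes after Grimme, 1 atm), above the separated molecules. The standard state of a free energy of dissolved molecules is the reference concentration at which each species is counted. On that footing, the harmonic free energy gives a barrier of 36.2 kcal/mol at ωB97M-V/def2-TZVP//B3LYP-D3(BJ)/def2-SVP in the gas phase, in free energy (harmonic, 1 M), above the separated molecules. The free energy with the low modes after Grimme gives a barrier of 36.8 kcal/mol at ωB97M-V/def2-TZVP//B3LYP-D3(BJ)/def2-SVP in the gas phase, in free energy (low modes after Grimme, 1 M), above the separated molecules.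

What happens when the geometries stay and the method for the energy changes? Side by side, the barrier in electronic energy above the separated molecules in the gas phase, always with the saddle point and the minima on both sides as optimised at B3LYP-D3(BJ)/def2-SVP, comes to 19.1 kcal/mol at B3LYP-D3(BJ)/def2-SVP, 23.1 kcal/mol at B3LYP-D3(BJ)/6-31G(d), 27.4 kcal/mol at M06-2X/6-311+G(d,p), 27.8 kcal/mol at ωB97X-D/6-311+G(d,p) and 28.4 kcal/mol at ωB97M-V/def2-TZVP. Measured against the level of the geometries themselves, from B3LYP-D3(BJ)/def2-SVP to B3LYP-D3(BJ)/6-31G(d)//B3LYP-D3(BJ)/def2-SVP the barrier, counted from the separated molecules, rises by 4.0 kcal/mol; both barriers are in electronic energy in the gas phase. In the second comparison, from B3LYP-D3(BJ)/def2-SVP to M06-2X/6-311+G(d,p)//B3LYP-D3(BJ)/def2-SVP the barrier, counted from the separated molecules, rises by 8.3 kcal/mol; both barriers are in electronic energy in the gas phase. In the third comparison, from B3LYP-D3(BJ)/def2-SVP to ωB97X-D/6-311+G(d,p)//B3LYP-D3(BJ)/def2-SVP the barrier, counted from the separated molecules, rises by 8.7 kcal/mol; both barriers are in electronic energy in the gas phase.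

Does a surrounding continuum move the barrier? In the calculation, at B3LYP-D3(BJ)/def2-SVP, in electronic energy, a conductor-like polarizable continuum model of acetonitrile in place of the gas phase raises the barrier, counted from the separated molecules, by 2.3 kcal/mol. With a second model of the same solvent, at B3LYP-D3(BJ)/def2-SVP, in electronic energy, the SMD (solvation model based on density) continuum model of acetonitrile in place of the gas phase raises the barrier, counted from the separated molecules, by 1.3 kcal/mol. Turning to the other solvent, at B3LYP-D3(BJ)/def2-SVP, in electronic energy, a conductor-like polarizable continuum model of toluene in place of the gas phase raises the barrier, counted from the separated molecules, by 1.3 kcal/mol. With its second model, at B3LYP-D3(BJ)/def2-SVP, in electronic energy, the SMD (solvation model based on density) continuum model of toluene in place of the gas phase moves the barrier, counted from the separated molecules, by 0.6 kcal/mol: the two values count as about the same.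

Where does the step lead?

The path ends with a 1.7 kcal/mol reaction energy at B3LYP-D3(BJ)/def2-SVP in the gas phase, in electronic energy, between the minima at the two ends of the path.

The path ends with a 1.4 kcal/mol reaction energy at ωB97M-V/def2-TZVP//B3LYP-D3(BJ)/def2-SVP in the gas phase, in electronic energy, between the minima at the two ends of the path.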